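The step `[H]/N=[C:3](/[N:8]=[C:2](\C)O)[C:1](N)=O>>C[C:2](O)([N:8]=[C:3]=N)[C:1](N)=O` has to make C1-C2 and break C1-C3. By its class are meant the steps of two public data sets, computed anew, that share its pattern of bonds formed, broken and changed in order between the same elements. The reactant is an open chain whose backbone runs C1, C3, N8, C2, in that sequence. C1 is the carbon of a primary amide group, with its carbonyl oxygen and its amino group, and its remaining bond runs to C3. C3 carries a double bond to an unlabelled nitrogen that bears one hydrogen, and a single bond to N8. N8 bears no hydrogen and is joined by a double bond to C2. C2 bears a methyl group and a hydroxyl group, and it has no bond to C1 in the reactant. N8 alone stands between C3 and C2, so C1 has to leave one neighbour of N8 for the other. The amide group stays whole: C1 keeps its oxygen and its amino group, and the methyl and hydroxyl groups on C2 stay in place. No hydrogen changes its atom either: the hydroxyl hydrogen stays on its oxygen, and the other stays on the terminal nitrogen. Two further bonds change their order. C2-N8 drops to a single bond, and C3-N8 rises to a double bond. At the saddle point the reacting atoms C1, C2, C3 and N8 form a ring of four atoms. The product has the new bond C1-C2, and C2 is now a saturated carbon bearing the methyl group, the hydroxyl group, the amide group and N8; C3, stripped of the amide group, has double bonds to both its nitrogens, a carbodiimide unit at the end of the chain. Gas phase, electronic energies, barriers from the minimum at the reactant end of the path; the geometries come from B3LYP-D3(BJ)/def2-SVP. At B3LYP/def2-SVP this step's barrier is 81.4 kcal/mol, at B3LYP-D3(BJ)/def2-SVP 80.1 kcal/mol: a move by -1.3 kcal/mol. Of its class 135 steps are computed alike: for them that move has a median of -0.6 kcal/mol, and eight of ten lie between -1.4 kcal/mol and +0.3 kcal/mol: this step lies inside that span. The barrier at B3LYP/def2-SVP with the class's median added came within 0.9 kcal/mol of the barrier at B3LYP-D3(BJ)/def2-SVP in eight of ten or more of these steps: allow for as much on a next step of the class. This step's own sum, 80.8 kcal/mol, misses its barrier at B3LYP-D3(BJ)/def2-SVP by 0.7 kcal/mol: within the allowance; without the median added the miss is 1.3 kcal/mol; this step is itself among the 135 steps counted.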